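In the ring of six reacting atoms at the saddle point of `[H]/[N:4]=[CH:8]/C(O)[CH:7]([OH:9])[CH2:2]C>>C[CH2:2][CH:8](C(O)[CH:7]=[O:9])[NH2:4]`, which bonds change, and how far and which way is the barrier of this step corrected?

A carbon-carbon bond forms, a hydrogen-nitrogen bond forms, a carbon-carbon bond breaks, a hydrogen-oxygen bond breaks, a carbon-oxygen single bond becomes a double bond and a carbon-nitrogen double bond becomes a single bond: this step and the other members of its class, steps that start from one molecule, taken from a public data set and computed anew, share this pattern of bonds. Membership goes by the changing bonds and by which of them share an atom, not by what else the molecule bears; the largest member has 10 non-hydrogen atoms.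

At the saddle point the ring consists of C2, C7, O9, H9, N4 and C8. The reactant is one neutral molecule, an open chain of five carbons. C8 stands at one end of the chain: it bears one hydrogen and a double bond to N4, and N4 carries one hydrogen of its own. The next carbon along the chain has no label; it bears a hydroxyl group and one hydrogen and links C8 to C7. C7 bears one hydrogen, the hydroxyl group made of O9 and H9, and an ethyl group. C2 is the methylene carbon of that ethyl group, with two hydrogens and a methyl group at the end of the chain. C8-C2 is the new carbon-carbon bond, and C7-C2 breaks. N4-H9 is the new bond to nitrogen, and O9-H9 breaks. C7-O9 rises to a double bond, and C8-N4 drops to a single bond. In the product, C8 bears the ethyl group through C2 and an amino group at N4, which now holds two hydrogens, the former H9 among them; C7 is an aldehyde carbon, and O9 bears no hydrogen.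

One level throughout, B3LYP-D3(BJ)/def2-SVP, gas phase, geometries and harmonic frequencies included; in this class one molecule passes through the saddle point; each barrier is taken from the minimum at the reactant end of the path. The zero-point energy is the vibrational energy left at absolute zero; the saddle point's share less the starting point's is added to the electronic barrier. A correction of -3.1 kcal/mol leads from this step's barrier of 59.0 kcal/mol in electronic energy to 55.9 kcal/mol with zero-point energy. Among 30 steps of this class the correction runs from -4.1 kcal/mol to -2.1 kcal/mol in four cases of five, with -3.0 kcal/mol as its median; the step told here lies inside that range. The rule to carry over: electronic barrier less 3.0 kcal/mol gives the barrier with zero-point energy, within 1.1 kcal/mol for at least four in five counted steps. Applied here the rule yields 56.0 kcal/mol, the calculation 55.9 kcal/mol; that leaves 0.1 kcal/mol, which is inside the margin.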